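`O=[C:1]1[CH2:2][C@H:8](c2c(F)c(F)c(F)c(F)c2F)[O:5]1>>O=[C:1]=[O:5].Fc1c(F)c(F)c([CH:8]=[CH2:2])c(F)c1F`

`O=[C:1]1[CH2:2][C@H:8](c2ccncc2)[O:5]1>>O=[C:1]=[O:5].c1cc([CH:8]=[CH2:2])ccn1`

Taken from left to right as drawn, the one reaction is a loss of carbon dioxide from a beta-lactone ([2+2] cycloreversion to an alkene) and so is the other.

Both reactions share one skeleton. The left-hand side is a single molecule, a lactone built on a four-membered ring of three carbons and one oxygen. The right-hand side is two molecules, carbon dioxide and an alkene. As a chemist reading the drawing, I number the ring this way: the carbonyl carbon C1 is bonded to the methylene carbon C2 and to the ring oxygen O5, and C8 links C2 and O5. Carbon dioxide holds C1, O5 and the carbonyl oxygen, and the alkene holds C8 and C2.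

Two ring bonds are gone on the right-hand side: C2-C1 breaks and C8-O5 breaks. The other two ring bonds change as well: C2-C8 rises to a double bond, and O5-C1 rises to a double bond in carbon dioxide.

The one change between the members is the group on C8. The pentafluorophenyl member carries a benzene ring with fluorine on all five free ring positions. The 4-pyridyl member carries a pyridine ring, bonded to C8 through the ring carbon opposite the nitrogen. On the left-hand side, this group sits directly on C8, a ring atom whose bond to O5 breaks. On the right-hand side, it sits on C8 as a carbon of the alkene double bond. The fluorine atoms and the pyridine nitrogen are bonded to no atom whose bonds change.

Two reaction energies within 1.0 kcal/mol of each other are too close to call; otherwise the more negative one is named as the lower; the reaction energies compared are electronic ones, from the single level B3LYP-D3(BJ)/def2-SVP; structures are not part of the comparison: reactants and products are the gas-phase ones in both media; either member's reaction energy is a difference between the separate, relaxed molecules of the two sides: right-hand side less left-hand side.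

The pentafluorophenyl member has a reaction energy of -13.0 kcal/mol in the gas phase, the 4-pyridyl member one of -11.8 kcal/mol: a difference of 1.2 kcal/mol, and the pentafluorophenyl member lies lower.

In a conductor-like polarizable continuum model of toluene the reaction energy of the pentafluorophenyl member is -11.1 kcal/mol and that of the 4-pyridyl member -10.4 kcal/mol; neither is named as the lower, since 0.7 kcal/mol is too close to call.

On paper, the 4-pyridyl member's reaction forwards and the pentafluorophenyl member's backwards add up to an exchange, whose energy is the 4-pyridyl member's reaction energy less the pentafluorophenyl member's.

Putting the conductor-like model of toluene in place of the gas phase shifts the pentafluorophenyl member's reaction energy by +1.9 kcal/mol and the 4-pyridyl member's by +1.4 kcal/mol; the difference reads +1.2 kcal/mol in the gas phase and +0.7 kcal/mol in the conductor-like model of toluene and so changes by 0.5 kcal/mol.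

From 106 reactions of this class 196 pairs were formed and counted: this change of medium shifts a reaction energy by 1.4 kcal/mol and the difference within a pair by 0.3 kcal/mol, median sizes; in eight pairs out of ten the difference changes by at most 0.5 kcal/mol; ranking is possible in the gas phase for 140 pairs: in the conductor-like model of toluene the ranking comes out the same in 133, opposite in none, too close to call in 7; this pair is part of that count.

If the pair is a new one of this class, estimate the difference in the conductor-like model of toluene by the one in the gas phase; eight times out of ten the two lie within 0.5 kcal/mol; the lower member stays the lower in 133 of 140 pairs that can be ranked; one reaction energy alone shifts by 1.4 kcal/mol in the median, at least double the 0.3 kcal/mol of a difference; the counts compare one setting with the other and give no verdict on the continuum model.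

Carried over unchanged, this pair's difference would be off by 0.5 kcal/mol, within the 0.5 kcal/mol allowed; the ranking that can be given in the gas phase, with the pentafluorophenyl member lower, is too close to call in the conductor-like model of toluene.

How often such an estimate holds was counted on some computed cases of the class; for further cases it may hold less often.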